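What happens in this step, `N1(C[C@H](Cn2c(cnn2)[O-:9])OC1=O)c1cc(c(cc1)-c1ccc(cc1)CN)F.C[CH2:7][Br:2]>>[O:9](c1n(C[C@H]2CN(C(=O)O2)c2ccc(c(F)c2)-c2ccc(cc2)CN)nnc1)[CH2:7]C.[Br-:2]`, and how high is its barrier?

Let us begin with the bonds. Two bonds change: O9-C7 forms and C7-Br2 breaks. Every other connection in the drawing stays as it is. What happens here is a substitution of halide by an aryloxide.

Now look at the atoms involved. O9 is the oxygen with the formal negative charge in the substrate. It sits on a carbon of a five-membered ring made of two carbons and three nitrogens. The ring nitrogen next to that carbon bears a methylene group, and this group links to a second five-membered ring, a cyclic carbamate. The nitrogen of the carbamate carries a fluorinated benzene ring, which is joined to another benzene ring with an aminomethyl group. In the bromoethane, C7 carries two hydrogens, a methyl group and Br2. In the products, O9 is a neutral ether oxygen bonded to C7, and Br2 is a bromide ion with the negative charge.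

That leaves several questions open. How long are the two bonds at the saddle point? What angle do the three reacting atoms make there? Which partner gives up charge? And what is the barrier?

Take the geometry. The bromoethane in the reactants has a C7-Br2 separation of 1.97 Å at the path's start. The product has an O9-C7 distance of 1.46 Å in the path's last minimum. Between these two pictures lies the saddle point. Its computed structure has O9-C7 of length 2.04 Å and C7-Br2 at 2.46 Å at the saddle. O9, C7 and Br2 make an angle O9-C7-Br2 of 164° in the transition state.

Next comes the electronic side, and here the charges and the Wiberg bond orders are from GFN2-xTB. On that measure, the two reacting bonds carry a bond order of 0.32 for O9-C7 at the saddle point and a bond order of 0.53 for C7-Br2.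

Which partner gives up charge? The substrate has given up charge at the saddle point, and the bromoethane has taken up charge at the saddle point.

Now for the energy: barriers count from the separate molecules, as gas-phase free energy (low modes treated after Grimme, at 298 K and 1 atm), where nothing else is named. Geometries and energies are those of OrbMol v2 (a neural network potential). The computed climb is a 19.8 kcal/mol barrier. The path was followed from one starting conformer.

And where does the step end? The computation finds a reaction energy that comes to 11.3 kcal/mol between the separated, relaxed molecules of the two sides. The potential imitates ωB97M-V/def2-TZVPD. In a polar solvent, which stabilises the halide ion, such an alkylation as a rule runs downhill; the uphill reaction energy holds for the gas phase.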